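`FC(F)[C:5]1=[CH:7][C:4](=[O:6])[C:9](=[O:2])[O:1]1>>FC(F)[C:5]([CH:7]=[C:4]=[O:6])=[O:1].[C-:9]#[O+:2]`

`c1coc([C:5]2=[CH:7][C:4](=[O:6])[C:9](=[O:2])[O:1]2)n1>>c1coc([C:5]([CH:7]=[C:4]=[O:6])=[O:1])n1.[C-:9]#[O+:2]`

Taken from left to right as drawn, the one reaction is a loss of carbon monoxide from a furan-2,3-dione to an alpha-oxoketene and so is the other.

Both members start from the same five-membered ring, built from O1, C5, C7, C4 and C9, and both give up the same two atoms, C9 and O2. On the left-hand side of the difluoromethyl member and of the oxazol-2-yl member stands one molecule: the ring, with carbonyl groups on C4 and C9 side by side and a ring double bond between C5 and C7. On the right-hand side of each stand two molecules: an open chain and carbon monoxide. The chain runs from O1 through C5 and C7 to C4 and O6. Two ring bonds break, O1-C9 and C9-C4. No bond forms between atoms that are unbonded on the left. O1-C5 rises to a double bond, C4-C7 rises to a double bond, C7-C5 drops to a single bond, and C9-O2 rises to a triple bond. The one changed group stands on C5: difluoromethyl in the difluoromethyl member, oxazol-2-yl in the oxazol-2-yl member. On both sides it sits directly on C5, an atom whose bonds change. C5 is a ring carbon on the left and the carbonyl carbon of the chain on the right. On the left, C5 is next to O1, one end of the O1-C9 bond that breaks.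

Structures are not part of the comparison: reactants and products are those of B3LYP-D3(BJ)/def2-SVP, and so are the harmonic frequencies; lower means further towards the negative; at 1.0 kcal/mol or less apart, two reaction energies are too close to call; only the kind of energy changes; level and medium stay B3LYP-D3(BJ)/def2-SVP and the gas phase; either member's reaction energy is a difference between the separate, relaxed molecules of the two sides: right-hand side less left-hand side; free energy is meant at 298.15 K, with each molecule as an ideal gas at 1 atm; both reactions split one molecule into two; the entropy gained with the new free motion enters only the free energy, with a minus sign.

In electronic energy the difluoromethyl member shows a reaction energy of 16.5 kcal/mol, the oxazol-2-yl member one of 18.5 kcal/mol; the difluoromethyl member's reaction energy is the lower of the two, by 2.0 kcal/mol.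

The difluoromethyl member's reaction energy in free energy amounts to 0.8 kcal/mol, the oxazol-2-yl member's to 3.0 kcal/mol; the difference comes to 2.2 kcal/mol, and the lower value belongs to the difluoromethyl member.

Subtracting the difluoromethyl member's reaction energy from the oxazol-2-yl member's gives the energy of a formal exchange: the oxazol-2-yl member's reaction forwards, the difluoromethyl member's backwards.

The shifts from electronic energy to free energy are -15.7 kcal/mol (the difluoromethyl member) and -15.5 kcal/mol (the oxazol-2-yl member); the difference was +2.0 kcal/mol and becomes +2.2 kcal/mol: a change of 0.2 kcal/mol.

Within the class (341 counted pairs from 235 reactions), signs aside, the median is 15.7 kcal/mol for a reaction energy's shift and 0.3 kcal/mol for a difference's change, and 0.6 kcal/mol bounds the change in eight pairs out of ten; of 196 pairs with a lower member in electronic energy, that member is still the lower in free energy in 188, the other one in none, and the call is too close in 8; this pair is part of that count.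

If a further pair from the class is to be judged, take the difference in free energy to be its value in electronic energy: within 0.6 kcal/mol of that value eight times out of ten; of the 196 ranked pairs the ranking survives in 188; single reaction energies are shifted at least twice as much, 15.7 kcal/mol against 0.3 kcal/mol in the median; the accuracy of the harmonic treatment is not what these counts test.

This pair: a change of 0.2 kcal/mol in the difference, within the 0.6 kcal/mol that covers eight pairs in ten; and the difluoromethyl member keeps the lower reaction energy from electronic energy to free energy.

How often such an estimate holds was counted on some computed cases of the class; for further cases it may hold less often.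

The electronic reaction energies are better taken from ωB97M-V/def2-TZVP, which on the same geometries gives +9.9 kcal/mol for the difluoromethyl member and +10.4 kcal/mol for the oxazol-2-yl member. By those values the two reaction energies are too close to rank. In free energy, by the same corrections as above, they become -5.8 kcal/mol for the difluoromethyl member and -5.1 kcal/mol for the oxazol-2-yl member, so there the two reaction energies are too close to rank. In free energy each step is therefore downhill, not uphill.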